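`C[C:4]1=[C:2](Oc2ccccc2)[CH2:8]O[CH2:5]1>>C[c:4]1[c:2](Oc2ccccc2)[cH:8]o[cH:5]1.[H][H]`

`C[C:4]1=[C:2](Br)[CH2:8]O[CH2:5]1>>C[c:4]1[c:2](Br)[cH:8]o[cH:5]1.[H][H]`

As drawn, from left to right, either reaction is a loss of dihydrogen from a five-membered ring (a 1,4-elimination across the ring).

Same in the phenoxy member and the bromo member: the ring, the methyl group and the two hydrogens that leave. Each reactant is a dihydrofuran, a five-membered ring with one oxygen and one carbon-carbon double bond. Going round it: C2 is double-bonded to C4, C4 carries the methyl group and is joined to C5, C5 is a methylene bonded to the ring oxygen, and that oxygen connects through the methylene C8 back to C2. Two bonds break, C5-H5 and H8-C8, one on each carbon flanking the oxygen, and one forms, H8-H5. As drawn, C2-C4 drops to a single bond, while C8-C2 and C4-C5 each rise to a double bond. The one change is the group on C2: in the phenoxy member a phenyl ring attached through an oxygen, in the bromo member a bromine atom. C2 carries neither departing hydrogen, but it is bonded directly to C8, which loses H8; C4 stands between C2 and C5. Each member gives dihydrogen and a furan with the methyl group on C4 and its own group on C2.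

Every barrier below is an electronic energy in the gas phase; at 1.0 kcal/mol or less a gap counts as too close to call; both levels use one set of geometries, optimised at B3LYP-D3(BJ)/def2-SVP; either member's barrier starts from the reactant at its lowest located minimum.

At B3LYP-D3(BJ)/def2-SVP, the phenoxy member has a barrier of 51.6 kcal/mol and the bromo member one of 53.2 kcal/mol; between the two lies a gap of 1.6 kcal/mol, the phenoxy member being the lower.

At B3LYP-D3(BJ)/def2-TZVP one finds a barrier of 53.4 kcal/mol for the phenoxy member and of 55.0 kcal/mol for the bromo member; between the two lies a gap of 1.6 kcal/mol, the phenoxy member being the lower.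

Going from B3LYP-D3(BJ)/def2-SVP to B3LYP-D3(BJ)/def2-TZVP, the barrier of the phenoxy member moves by +1.8 kcal/mol, that of the bromo member by +1.8 kcal/mol: taken as the bromo member's barrier less the phenoxy member's, the gap is +1.6 kcal/mol before the change and after, the same to the tenth.

Taking the counted pairs of the class together, 245 pairs of 213 reactions, the sizes of the moves have these medians: 0.9 kcal/mol for a barrier, 0.1 kcal/mol for a gap; for eight of ten gaps the move is 0.2 kcal/mol or less; counted over the 72 pairs whose gap is called at B3LYP-D3(BJ)/def2-SVP: the same order at B3LYP-D3(BJ)/def2-TZVP in 68, the other order in none, too close to call in 4; this pair is one of those counted.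

Should a further pair of this class come up, what the gap is at B3LYP-D3(BJ)/def2-SVP serves as the estimate at B3LYP-D3(BJ)/def2-TZVP, and eight of ten stay within 0.2 kcal/mol of that; a barrier by itself moves by 0.9 kcal/mol in the median, at least twice as far as a gap (0.1 kcal/mol); none of these numbers says how accurate either level is.

This pair's own move of the gap, 0.0 kcal/mol, lies within the 0.2 kcal/mol that covers eight cases of ten; the order of the two holds, with the phenoxy member the lower at B3LYP-D3(BJ)/def2-SVP as at B3LYP-D3(BJ)/def2-TZVP.

How often such an estimate holds was counted on some computed cases of the class; for further cases it may hold less often.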